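In `C/[C:12]([CH:6]=O)=[C:9](\N)O>>C[CH:12]1[C:6](=O)[C:9]1(N)O`, C12-H6 and C9-C6 form, C6-H6 breaks, and C9-C12 drops to a single bond. In `OC[C:10]1([CH2:11]O)[O:5][CH2:2]1>>OC[C-:10]=[O+:5][CH2:2][CH2:11]O`, C11-C2 forms, C10-C11 and C10-C2 break, and C10-O5 rises to a double bond. These are, in the order drawn, the first reaction and the second reaction, and each repays a reading atom by atom.

The first reaction begins from an open-chain alkene in which each carbon of the double bond bears two different groups. C12 carries a methyl group and a formyl group, and C9 carries an amino group and a hydroxyl group. The carbon of the formyl group is C6, which has a doubly bonded oxygen and the hydrogen H6. Two things happen at C6. H6 leaves it and ends on C12, which then carries the methyl group, the former H6, C6 and C9. C6 also takes C9 as a new neighbour and keeps its oxygen. C6 and C12 are neighbours on both sides of the arrow, so the new link from C9 to C6 closes a ring of three carbon atoms: C6, C9 and C12. What stands at the end is a three-membered carbon ring with a ketone group at C6, the methyl group and H6 at C12, and the amino and hydroxyl groups at C9. The alkene of the start is gone, and so is the formyl group. The methyl, amino and hydroxyl groups come through the drawing unchanged, with their hydrogens in place. At the transition state of this reaction the reacting atoms form a ring of four atoms.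

The second reaction begins from an epoxide, a three-membered ring of C10, O5 and C2. C10 bears two hydroxymethyl groups, one of which has C11 as its carbon, and C2 is a ring methylene carbon. C11 leaves C10 and ends on C2, taking its hydroxyl group along. C2 parts from C10 and keeps O5. The ring is open at the end of the reaction: O5 carries a chain of C2 and C11 that ends in a hydroxyl group, and C10, with the other hydroxymethyl group still on it, is doubly bonded to O5. The drawn product puts a formal negative charge on C10 and a formal positive charge on O5, whereas the starting structure has no formal charges. The hydrogens here sit on methylene carbons and hydroxyl oxygens, at both ends of the arrow, and none of them changes its partner. At the transition state of this reaction three of the four named atoms form a ring, and a bond that changes lies outside it.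

Read side by side, the two drawings share a shift: in the first reaction a hydrogen travels to the adjacent carbon, and in the second reaction a carbon does. They part in several other respects. The first reaction closes a three-membered ring and the second reaction opens one. The ring of the first reaction consists of carbon atoms, while that of the second reaction contains oxygen. Nitrogen appears in the first reaction alone, and formal charges appear in the second reaction alone.

Placed side by side, one or more of the bonds that form or break in the first reaction end at a hydrogen atom, in the second reaction none does; both start from one molecule and end as one; the two are paired because their electronic barriers lie within 5.0 kcal/mol, their heavy atoms within three, they share no molecule and are not of one class.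

Each drawing has hydroxyl groups on both sides of its arrow, and each leaves them in place.

The level is ωB97M-V/def2-TZVP on geometries from B3LYP-D3(BJ)/def2-SVP in the gas phase throughout; each barrier is counted from the minimum at the reactant end of the path. Zero-point and thermal terms come from a frequency calculation at B3LYP-D3(BJ)/def2-SVP, at 298.15 K.

The barrier of the first reaction, kind by kind, in kcal/mol: 99.3 (electronic energy), 95.0 (with zero-point energy), 95.1 (enthalpy), 94.7 (free energy, harmonic, 1 atm), 94.8 (free energy, low modes after Grimme, 1 M).

The second reaction's barrier in kcal/mol: electronic energy 98.4; with zero-point energy 95.8; enthalpy 95.9; free energy (harmonic, 1 atm) 95.7; free energy (low modes after Grimme, 1 M) 95.8.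

A move of the standard state from 1 atm to 1 M changes neither free-energy barrier: one species goes in and one saddle point comes out in each reaction. The low modes' treatment after Grimme moves the first reaction's barrier by about +0.1 and the second's by about 0.0 kcal/mol in the last step, apart from the standard state.

The two barriers lie within 1.0 kcal/mol of each other at both ends of the series, in electronic energy and in free energy (low modes after Grimme, 1 M). Zero-point energy gives -1.7, the step to enthalpy 0.0, the step to free energy -0.2 and the last step 0.0 kcal/mol to the first reaction's barrier less the second's: in sum -1.9 kcal/mol, from +0.9 kcal/mol in electronic energy to -1.0 kcal/mol in free energy (low modes after Grimme, 1 M); a plus raises the first reaction's barrier against the second's. The largest of the four parts is that of zero-point energy; that step leads in 74 of every 100 pairs of this kind (a hydrogen at the changing bonds in one reaction alone; both from one molecule to one) chosen as this one is, computed alike, in which one step leads at all. Adding zero-point energy moves the first reaction's barrier by -4.3 and the second reaction's by -2.6 kcal/mol: the first reaction's step is the lower.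

The bond C6-H6 sits inside the formyl group of the starting alkene, where H6 is attached to the carbon that carries the doubly bonded oxygen.

Counted off the drawings, the first reaction has seven bonds to hydrogen at its start and the second eight. The first reaction has seven modes above 2,500 cm-1 in the reactant and six at the saddle point; the second has eight and eight; in both the first count equals the number of bonds to hydrogen atoms; C6-H6, the one bond to hydrogen that breaks in the first reaction, stands beside one such mode that is missing at its saddle point; the second reaction has no bond to hydrogen that breaks and keeps every such mode. The first reaction's zero-point step has -4.1 from the modes above 2,500 cm-1 and -0.2 kcal/mol from all other modes together, the second's -0.1 and -2.5 kcal/mol: the part of the modes above 2,500 cm-1 is the lower in the first reaction. In this pair, as in 79 of 100 of its kind, the lower zero-point step is that of the reaction with a hydrogen among the atoms whose bonds form or break; here every pair of the kind is counted, whichever step leads, and only the two zero-point steps are compared. Stretches of bonds to hydrogen make up the modes above 2,500 cm-1; the first reaction's saddle point has one such stretch fewer than the reactant, that of the bond to hydrogen that breaks, and that stretch's zero-point energy comes off the barrier; the modes above 2,500 cm-1 put 4.0 kcal/mol between the two zero-point steps, and all other modes together close 2.3 kcal/mol of that gap again.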